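Look at the reactant `[H]/N=[N:3]\[O:8][CH2:6]/[CH:1]=N/[H]` with me and start with what sits around the reacting atoms. N3 is one end of a nitrogen-nitrogen double bond whose other nitrogen carries a hydrogen. N3 is also bonded to the oxygen O8. O8 is bonded to the methylene carbon C6, and C6 is bonded to C1, the carbon of an imine group whose nitrogen again carries a hydrogen. So you have a chain N3, O8, C6, C1, with an unsaturated nitrogen group at each end.

What has to happen? The products are `[O:8]=[CH2:6]` and `[H]/N=[N:3]/[CH:1]=N/[H]`. O8-N3 breaks, C6-C1 breaks, and C1-N3 forms. The drawn structures also show that C6-O8 rises to a double bond. The four reacting atoms make a ring of four atoms at the transition state.

What would you expect from the structures alone? The forecaster reasoned that a four-centre rearrangement is poorly set up for balanced overlap. It thought that the bond between nitrogen and oxygen, with lone pairs on both neighbours, would stretch easily. O8-N3 was therefore expected to change before C1-N3, and the new bond should close only afterwards as the imine carbon swings onto the nitrogen. From that sequence the forecaster concluded that the path would run in two stages through a single saddle point. The forecaster argued that the new carbonyl bond and the conjugation in the nitrogen-rich product should drive the reaction, so the transition state was expected to be central. For the barrier the forecaster assumed the cost that four-centre processes with a stretched bond and a migrating carbon would normally demand.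

Now walk along the path. Two conventions come ahead of any number. On the energies, barriers are counted from the minimum at the reactant end of the path; unless something else is named they are given in electronic energy, in the gas phase, at B3LYP-D3(BJ)/def2-SVP. On the bonds, by bond order is meant the Wiberg bond order in the IAO basis, by charge the IAO charge.

Where do the atoms stand a good way up the slope? Keep your eye on the oxygen and its nitrogen neighbour, and then check the carbon-carbon bond: at 26% of the stretch of the path in which the bonds change the electronic energy at B3LYP-D3(BJ)/def2-SVP in the gas phase is 36.5 kcal/mol above the minimum at the reactant end of the path, with C1-N3 at 2.22 Å (bond order 0.09), C6-C1 at 1.57 Å (0.95), O8-N3 at 1.79 Å (0.70).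

What should you look at next? Go to the top of the profile and read the same three bonds again, this time with attention to the contact between the imine carbon and N3: at 57% of that stretch the energy is 63.4 kcal/mol, with C1-N3 at 2.03 Å (bond order 0.39), C6-C1 at 1.88 Å (0.53), O8-N3 at 2.05 Å (0.33).

How high is the top, then? The path's own level yields a barrier in electronic energy above the minimum at the reactant end of the path at B3LYP-D3(BJ)/def2-SVP in the gas phase that comes to 63.4 kcal/mol. A single-point energy on the same geometries leads to a barrier in electronic energy above the minimum at the reactant end of the path at ωB97M-V/def2-TZVP//B3LYP-D3(BJ)/def2-SVP in the gas phase that comes to 71.4 kcal/mol. Set against the height, the blind forecast of 36.0 kcal/mol for the barrier in electronic energy above the minimum at the reactant end of the path at B3LYP-D3(BJ)/def2-SVP in the gas phase lies 27.4 kcal/mol under the calculated value.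

Do the bonds change one by one? On the sequence: the blind forecast that O8-N3 would change before C1-N3 along the path holds: along the path C1-N3 lags behind O8-N3.

And where on the way does the saddle point sit? The forecast that the transition state would be central holds: judged by how far the bond changes have come, the transition state is central.

That leaves the shape of the profile, and here the forecast that the path would run in two stages does not hold: the path has a single stage.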